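`Clc1ccc(/[C:8](=[CH:1]/[CH:4]=[CH2:2])[CH:5]=[CH2:3])cc1`

A para-chlorophenyl group sits on C8, and C8 is the one carbon of the open chain in `Clc1ccc(/[C:8](=[CH:1]/[CH:4]=[CH2:2])[CH:5]=[CH2:3])cc1>>Clc1ccc([C:8]2=[CH:5][CH2:3][CH2:2][CH:4]=[CH:1]2)cc1` that carries a group other than hydrogen or the chain itself.

As drawn, from left to right, this step is a 6 pi electrocyclic ring closure.

C8 bears no hydrogen: its three neighbours are a carbon of the aryl ring, C1 and C5. The chlorine stands para on that aryl ring, opposite the point where the ring joins C8, and it is attached to none of the six carbons of the chain. Each of the other five chain carbons bears hydrogen and nothing else. C2 and C3 are methylene ends, with two hydrogens each, while C4, C1 and C5 have one hydrogen each.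

Read along the chain, the reactant alternates three double bonds and two single bonds. C2-C4 is a double bond, C4-C1 a single bond, C1-C8 a double bond, C8-C5 a single bond and C5-C3 a double bond. The central double bond, C1-C8, therefore carries a vinyl group on each of its carbons, with C4 on C1 and C5 on C8, and these two stand on the same side of it as drawn. The aryl group on C8 stands on the opposite side from C4, and C1 has a hydrogen in that position. The chain is thus unsymmetrical, with the aryl group on only one of its two inner carbons.

One new bond forms: C2-C3 closes between the two methylene ends. C2-C4, C1-C8 and C5-C3 each drop to a single bond. C4-C1 and C8-C5 each rise to a double bond. No hydrogen moves and no atom leaves, so reactant and product are isomers.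

New in the product is a six-membered carbon ring, in which C2 and C3 are adjacent methylene carbons and the aryl group stands on C8, now a ring carbon of a double bond.

Counted from the reactant at its lowest located minimum; in this class one molecule passes through the saddle point; all at B3LYP-D3(BJ)/def2-SVP, geometries and harmonic frequencies too, as an ideal gas at 298.15 K and 1 atm.

A Gibbs free energy of activation adds to the electronic barrier the changes in zero-point energy, thermal enthalpy and, times minus the temperature, entropy.

26.7 kcal/mol in electronic energy, 27.2 kcal/mol in free energy: a correction of +0.5 kcal/mol.

The entropy term alone comes to +1.5 kcal/mol: a single molecule keeps its translation and nearly all its rotation on the way to the saddle point.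

173 reactions counted for the class: a median correction of +0.8 kcal/mol, four in five between 0.0 kcal/mol and +1.3 kcal/mol; here it lies inside that range.

What to try on a further reaction of the class: add 0.8 kcal/mol, allow a margin of 0.8 kcal/mol; at least four cases in five stayed inside that.

Here: 27.5 kcal/mol by the sum, 27.2 kcal/mol by the calculation: 0.3 kcal/mol apart, inside the margin.

How often such an estimate holds was counted on some computed cases of the class; for further cases it may hold less often.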